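`[H]/N=[CH:5]\[C:9](=C)[C:2](=O)[NH:3]N`

Which bonds have to be made and broken here: N3-C5, C9-C5, N3-C2 and C2-C9? Look at the step as drawn: `[H]/N=[CH:5]\[C:9](=C)[C:2](=O)[NH:3]N>>C=[C:9]=[C:2]=O.[H]/N=[CH:5]\[NH:3]N`. In this step a carbon-nitrogen bond forms, a carbon-carbon bond breaks, a carbon-nitrogen bond breaks and a carbon-carbon single bond becomes a double bond; the steps of its class, steps that start from one molecule, taken from two public data sets and computed anew, all share this pattern of bonds between the same elements. In the steps of one class the same bonds change and the same ones share an atom; the members have at most 10 non-hydrogen atoms.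

What are you looking at in the reactant? It is one open chain. C5 carries one hydrogen and a double bond to a nitrogen that bears a hydrogen of its own. C9 links C5 to C2 and also bears a terminal methylene group through a double bond. C2 is a carbonyl carbon, and the N3 attached to it carries one hydrogen and an amino group.

Now, what has to happen to the chain? C9-C5 breaks, N3-C2 breaks, and N3-C5 forms, all in the same step. At the saddle point, N3, C2, C9 and C5 form a ring of four atoms. C2-C9 rises to a double bond.

What comes out? Two molecules. In `C=[C:9]=[C:2]=O`, C9 stands between two double bonds, one to the methylene carbon and one to C2, and C2 has lost its nitrogen. In `[H]/N=[CH:5]\[NH:3]N`, N3 now bears C5 in place of C2.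

On geometries from B3LYP-D3(BJ)/def2-SVP throughout: electronic energies in the gas phase, with barriers from the minimum at the reactant end of the path. Between M06-2X/def2-TZVP and ωB97M-V/def2-TZVP this step's barrier moves by +0.6 kcal/mol: from 81.8 kcal/mol to 82.4 kcal/mol. That move has a median of +0.1 kcal/mol in its class (419 steps computed alike) and runs from -1.2 kcal/mol to +1.2 kcal/mol in eight of ten: this step lies inside that span. The class's median move is small, +0.1 kcal/mol, so it is the allowance that counts; for a next step of this class computed alike, add the class's median to its barrier at M06-2X/def2-TZVP and allow 1.3 kcal/mol either way for the barrier at ωB97M-V/def2-TZVP: in the class itself that held for eight of ten or more of the steps. This step's own barriers, 81.8 kcal/mol at M06-2X/def2-TZVP and 82.4 kcal/mol at ωB97M-V/def2-TZVP, differ by 0.6 kcal/mol; once the median is added the distance is 0.5 kcal/mol (the sum: 81.9 kcal/mol): within the allowance. This step is one of the 419 steps counted.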